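Question: which bonds are gone on the right of the step `COC(=O)c1ccc(-[n:5]2[n:6][c:3](C)[o:2][c:1]2=O)cc1>>COC(=O)c1ccc([N-:5][N+:6]#[C:3]C)cc1.O=[C:1]=[O:2]`, which are drawn with a new order, and what sits at the reacting atoms?

The step drawn here, read from left to right, is a loss of carbon dioxide from a 1,3,4-oxadiazol-2(3H)-one to a nitrile imine.

C3 carries a methyl group. N5 carries a benzene ring, and the para position of that ring holds a methyl ester group. C1 carries a carbonyl oxygen that has no label. N6 and O2 carry nothing beyond their ring neighbours. The heterocycle of the reactant is a five-membered ring: N5 is bonded to N6, N6 to C3, C3 to O2, O2 to C1, and C1 back to N5.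

The product side holds two molecules. One is the nitrile imine, an open chain that runs from the methyl group through C3 and N6 to N5, with the benzene ring on N5. The other is carbon dioxide, in which C1 stands between O2 and the unlabelled oxygen.

Two bonds break, C3-O2 and N5-C1, and the heterocycle is gone. No pair of atoms that is unjoined in the reactant is joined on the product side. C1-O2 rises to a double bond. C3-N6 is drawn as a triple bond in the nitrile imine. That molecule has a formal positive charge on N6 and a formal negative charge on N5, and N5 now has only two neighbours, N6 and a carbon of the benzene ring. The reactant and carbon dioxide have no formal charges.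

One set of geometries, optimised at B3LYP-D3(BJ)/def2-SVP, serves both levels; each reaction energy is taken between the separate, relaxed molecules of the two sides; the comparison is of electronic energies in the gas phase. This step's reaction energy is 43.6 kcal/mol at B3LYP-D3(BJ)/def2-SVP and 36.7 kcal/mol at B3LYP-D3(BJ)/def2-TZVP, a shift of -6.9 kcal/mol. For this class (111 counted steps), the shift has a median of -7.5 kcal/mol, eight of ten from -7.9 kcal/mol to -6.9 kcal/mol; this step is among those counted and lies at the upper end of that span. As to a further step of the class, the reaction energy at B3LYP-D3(BJ)/def2-TZVP is estimated as the one at B3LYP-D3(BJ)/def2-SVP less 7.5 kcal/mol, usually to within 0.6 kcal/mol, as far as that span reaches from the median; that margin is on the change of level alone. This step by the rule: 43.6 kcal/mol less 7.5 kcal/mol comes to 36.1 kcal/mol; the value computed at B3LYP-D3(BJ)/def2-TZVP is 36.7 kcal/mol, 0.6 kcal/mol away, inside the margin.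

How often such an estimate holds was counted on some computed cases of the class; for further cases it may hold less often.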